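In the reaction `CC(=O)[N-:6][N+:7](C)=[CH2:9].COB(OC)[C:5]#[CH:3]>>COB(OC)[C:5]1=[CH:3][CH2:9][N:7](C)[N:6]1C(C)=O`, which bonds are new on the product side, and which are gone?

In `CC(=O)[N-:6][N+:7](C)=[CH2:9]`, N6 bears an acetyl group and a formal negative charge; next to it stands N7, with a methyl group and a formal positive charge, and N7 is double-bonded to C9, a methylene end. In `COB(OC)[C:5]#[CH:3]`, the alkyne carbon C5 bears a dimethoxyboryl group, and C3, at the other end of the triple bond, bears a hydrogen. The step drawn here, read from left to right, is a 1,3-dipolar cycloaddition of an azomethine imine to an alkyne.

The azomethine imine supplies the three-atom chain N6, N7 and C9, and the alkyne supplies the two atoms C5 and C3. Two bonds form: C9-C3 joins the methylene end to the hydrogen-bearing alkyne carbon, and N6-C5 joins the acetyl-bearing nitrogen to the boron-bearing alkyne carbon. C9-N7 is a double bond in the reactant and a single bond in the product. C3-C5 is a triple bond in the reactant and a double bond in the product. No pair of atoms bonded on the reactant side stands apart on the product side. The formal charges on N6 and N7 are absent from the product. The product is `COB(OC)[C:5]1=[CH:3][CH2:9][N:7](C)[N:6]1C(C)=O`, one molecule with a five-membered ring.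

The level is B3LYP-D3(BJ)/def2-SVP in the gas phase, for geometries and harmonic frequencies too; the class is one in which two molecules become one; for both reaction energies the reactant side's energy is taken off the product side's: a difference between the separate, relaxed molecules of the two sides; each species counts as an ideal gas at 1 atm, 298.15 K. In electronic energy the reaction energy is -62.7 kcal/mol, in free energy -43.9 kcal/mol: this step's correction comes to +18.8 kcal/mol. The entropy term alone comes to +15.7 kcal/mol: the product is one molecule where two moved and turned freely, and that motion is now vibration; the rest of the correction, +3.1 kcal/mol, is zero-point energy and thermal enthalpy. For the 22,021 computed steps of whatever class in which two molecules become one, the largest with 28 non-hydrogen atoms, the middle one of the corrections is +18.1 kcal/mol; four in five stay between +16.1 kcal/mol and +19.7 kcal/mol; without a class to go by, the estimate is the electronic reaction energy plus 18.1 kcal/mol, give or take 2.0 kcal/mol. That margin comes from the classes counted, most of them cycloadditions, and does not hold for every class: many steps that join two molecules add only about 15 kcal/mol. Set apart as this class, 137 counted steps show a median correction of +18.1 kcal/mol, with +16.6 kcal/mol to +19.4 kcal/mol for four in five; this step lies inside that range. The class's rule gives a further step's reaction energy in free energy as its electronic reaction energy plus 18.1 kcal/mol, give or take 1.5 kcal/mol (how far that range reaches from its median); a margin here is on the correction alone, not on the reaction energy's own accuracy. For this step the count of molecules alone leads to -44.6 kcal/mol, the calculation to -43.9 kcal/mol: a gap of 0.7 kcal/mol, inside the count's margin of 2.0 kcal/mol. The class's rule yields -62.7 kcal/mol plus 18.1 kcal/mol, that is -44.6 kcal/mol, and leaves 0.7 kcal/mol to the computed -43.9 kcal/mol: inside the class's margin of 1.5 kcal/mol; here the two rules come equally near.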